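The bonds to be made and broken in this step can be read from the reaction as drawn, `[H]/N=[C:7](\C/[N:1]=[C:9](/C)N)[NH:4]C>>[H]/N=[C:7]1\C[N:1]1[C@:9](C)(N)[NH:4]C`. By its class are meant the steps of two public data sets, computed anew, that share its pattern of bonds formed, broken and changed in order between the same elements. The reactant, `[H]/N=[C:7](\C/[N:1]=[C:9](/C)N)[NH:4]C`, is a neutral open chain with no ring, and it holds two amidine units joined through one methylene carbon. C7 is the carbon of one unit: it carries a doubly bonded imine nitrogen with one hydrogen, the methylene carbon and N4. N4 bears one hydrogen and a methyl group. The methylene carbon links C7 to N1. N1 bears no hydrogen and is doubly bonded to C9, the carbon of the other unit, which also carries a methyl group and an amino group. Four atoms carry the change: N4, C7, N1 and C9. N4-C7 breaks. N4-C9 forms, a new bond that takes the same nitrogen to the other amidine carbon. C9-N1 drops to a single bond. C7-N1 forms between two atoms that the methylene carbon already links. At the saddle point the reacting atoms form a ring of four atoms. The product, `[H]/N=[C:7]1\C[N:1]1[C@:9](C)(N)[NH:4]C`, is an isomer of the reactant, and what is new in it is a three-membered ring of C7, the methylene carbon and N1, an aziridine. C7 keeps its imine nitrogen outside that ring. N1 now bears C9 as its substituent on the ring. C9 is a saturated stereocentre that carries a methyl group, an amino group, the methylamino nitrogen N4 and the ring nitrogen N1. Electronic energies in the gas phase, barriers from the minimum at the reactant end of the path; both levels on geometries from B3LYP-D3(BJ)/def2-SVP. Between B3LYP/def2-SVP and B3LYP-D3(BJ)/def2-SVP this step's barrier moves by -2.4 kcal/mol: from 79.3 kcal/mol to 76.9 kcal/mol. Of its class 101 steps are computed alike: for them that move has a median of -0.6 kcal/mol, and eight of ten lie between -1.7 kcal/mol and +0.2 kcal/mol: this step lies under the lower end of that span. A next step of this class computed alike: its barrier at B3LYP/def2-SVP plus the class's median, give or take 1.1 kcal/mol, is what to expect at B3LYP-D3(BJ)/def2-SVP: it held in eight of ten or more of these steps. On this step itself 79.3 kcal/mol with the median added gives 78.7 kcal/mol, 1.8 kcal/mol from the 76.9 kcal/mol at B3LYP-D3(BJ)/def2-SVP: outside that allowance; without the median added the miss is 2.4 kcal/mol; this step is itself among the 101 steps counted.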